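Seeing `CCO[C:4]1=[CH:8][C:6](=O)[C@H:1]1C#N>>CCO/[C:4]([CH:8]=[C:6]=O)=[CH:1]\C#N`, the forecaster thought the cyano group on C1 and the ethoxy group on C4 would both matter. The step drawn here, read from left to right, is an electrocyclic ring opening of a cyclobutenone to a vinylketene. The reactant holds a four-membered ring. C6 carries the carbonyl oxygen, C1 carries the cyano group and one hydrogen, C4 carries the ethoxy group, and C8 carries one hydrogen. The ring double bond joins C4 and C8. Reading across to the product, C6-C1 breaks, C6-C8 rises to a double bond, C4-C1 rises to a double bond and C8-C4 drops to a single bond. The open chain thus ends in the ketene at C6 and C8, while its other end holds the cyano group on C1. The ethoxy group stays on C4, now in the middle of the chain.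

The forecaster reasoned that the cyano group would take up the electron density building on C1 as the ring bond stretched. The forecaster expected this to bring the barrier below that of an unsubstituted ring. The ethoxy group was thought to help the product and the last part of the path. It was thought to do nothing direct to weaken C6-C1 in the reactant. The forecaster expected the opening of the ring to make the reaction modestly downhill. The forecaster concluded with one figure for the barrier. The forecaster pictured C6-C1 at the top of the path stretched past a normal single bond and short of full separation. The forecaster concluded with one distance for it. The forecaster judged that this push-pull pattern and a modestly downhill reaction should give a central transition state, neither clearly early nor clearly late.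

Start with the bond that has to go. In the calculation, the path starts from C6-C1 measuring 1.62 Å at the reactant end of the path and passes through C6-C1 measuring 2.17 Å at the transition state. The forecast of 2.05 Å for C6-C1 came out 0.12 Å too short, which counts as a hit.

Next come the charges and bond orders. By bond order is meant the Wiberg bond order in the IAO basis, by charge the IAO charge, at B3LYP-D3(BJ)/def2-SVP. The ends of the breaking bond carry charges worth reading. The calculation has a charge of 0.38 e on C6 at the reactant end of the path, then a charge of 0.43 e on C6 at the transition state. For the other end it has a charge of -0.24 e on C1 at the reactant end of the path, then a charge of -0.37 e on C1 at the transition state.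

Then the bonds themselves. Here the ring bond appears as C6-C1 with a bond order of 0.35. Along the carbon chain stand C6-C8 with a bond order of 1.35, C4-C1 with a bond order of 1.16 and C8-C4 with a bond order of 1.34. C6-C1 has made 60% of its change in bond order. As to where the transition state stands on the path, the blind forecast that the transition state would be central holds: the transition state is central.

Now the energy of the step. Unless something else is named, an energy here is an electronic energy at ωB97M-V/def2-TZVP on geometries from B3LYP-D3(BJ)/def2-SVP in the gas phase, and a barrier is counted from the minimum at the reactant end of the path. The path runs in one stage. Between its ends the calculation has a -0.8 kcal/mol reaction energy in electronic energy between the minima at the two ends of the path at ωB97M-V/def2-TZVP//B3LYP-D3(BJ)/def2-SVP in the gas phase.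

From the bench side, the next question is the solvent. Going from the gas phase to the SMD (solvation model based on density) continuum model of acetonitrile at B3LYP-D3(BJ)/def2-SVP, in electronic energy, raises the barrier, counted from the minimum at the reactant end of the path, by 2.2 kcal/mol. Going from the gas phase to a conductor-like polarizable continuum model of toluene at B3LYP-D3(BJ)/def2-SVP, in electronic energy, moves the barrier, counted from the minimum at the reactant end of the path, by 1.0 kcal/mol, which counts as about the same.

Last comes the height of the climb itself. With the saddle point and the minima on both sides kept as optimised at B3LYP-D3(BJ)/def2-SVP, the barrier in electronic energy above the minimum at the reactant end of the path in the gas phase comes to 14.1 kcal/mol at B3LYP-D3(BJ)/def2-SVP, 14.3 kcal/mol at B3LYP-D3(BJ)/6-31G(d), 12.8 kcal/mol at B3LYP-D3(BJ)/def2-TZVP, 17.1 kcal/mol at PBE0-D3(BJ)/def2-SVP and 17.8 kcal/mol at ωB97M-V/def2-TZVP. The blind forecast of 26.0 kcal/mol for the barrier in electronic energy above the minimum at the reactant end of the path at ωB97M-V/def2-TZVP//B3LYP-D3(BJ)/def2-SVP in the gas phase came out 8.2 kcal/mol too high.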